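Start with the chain of three nitrogens in `C/[N:5]=[N+:2](\C)[N-:8]C(=O)C(F)F`. N5 at one end carries a methyl group and is joined by a double bond to N2. The central N2 carries a second methyl group and is drawn as the cationic nitrogen. N8 at the other end is drawn as the anionic nitrogen, and it is bonded to the carbon of a carbonyl group, whose other neighbour is a carbon with two fluorines and one hydrogen on it.

The partner is `CO[C:7]#[CH:3]`, a short molecule with one triple bond. C7 bears a methoxy group through its oxygen, and C3 bears a single hydrogen. The two alkyne carbons carry different groups, and the two ends of the nitrogen chain do as well.

The whole step as drawn is `C/[N:5]=[N+:2](\C)[N-:8]C(=O)C(F)F.CO[C:7]#[CH:3]>>CO[C:7]1=[CH:3][N:8](C(=O)C(F)F)[N:2](C)[N:5]1C`. As drawn, from left to right, this step is a 1,3-dipolar cycloaddition of an azimine to an alkyne. Two bonds form: N5-C7 joins the end of the chain with the methyl group to the carbon with the methoxy group, and N8-C3 joins the end with the carbonyl group to the carbon with the hydrogen. N5-N2 drops to a single bond, and C7-C3 is a double bond in the ring as drawn, with the methoxy group still on C7 and the carbonyl group still on N8. The three nitrogens and the two former alkyne carbons make up the new ring.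

Now to the path. What follows is electronic energy at B3LYP-D3(BJ)/def2-SVP in the gas phase wherever nothing else is named, with each barrier counted from the complex of the two partners. By bond order is meant the Wiberg bond order in the IAO basis, by charge the IAO charge. What separates N5 from C7, and N8 from C3, near the reactant end of the path? At 2% of the stretch of the path in which the bonds change the electronic energy at B3LYP-D3(BJ)/def2-SVP in the gas phase is 5.8 kcal/mol above the complex of the two partners, with N5-C7 at 2.51 Å (bond order 0.07), N8-C3 at 2.63 Å (0.05).

Where on the path does the transition state lie? The transition state comes at 39% of the stretch of the path in which the bonds change.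

How high is the transition state? In the calculation the climb to it is a barrier in electronic energy above the complex of the two partners at B3LYP-D3(BJ)/def2-SVP in the gas phase that comes to 11.9 kcal/mol. Beside it stands a barrier in electronic energy above the complex of the two partners at ωB97M-V/def2-TZVP//B3LYP-D3(BJ)/def2-SVP in the gas phase that comes to 15.3 kcal/mol.

How far have the two new bonds come at that point? The two forming bonds have made 28% of their change in bond order at the transition state, on average: by that measure (under 40% early, over 60% late) it is early; where it lies on the way, in per cent of the stretch, is another measure. The path runs in one stage.

What lengths and bond orders do N5-C7 and N8-C3 show near the close of the stretch? At 98% of the stretch of the path in which the bonds change the electronic energy at B3LYP-D3(BJ)/def2-SVP in the gas phase is 39.1 kcal/mol below the complex of the two partners, with N5-C7 at 1.44 Å (bond order 1.05), N8-C3 at 1.56 Å (0.92). The point at 98% of that stretch is not the path's end: its energy stands 22.3 kcal/mol above the minimum at the product end of the path. The step has a -61.4 kcal/mol reaction energy in electronic energy between the minima at the two ends of the path at B3LYP-D3(BJ)/def2-SVP in the gas phase.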